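`CO[C-:8]([CH:1]=[CH2:2])[N+:5]#[C:9]C>>CO[C:8]1=[CH:1][CH2:2][C:9](C)=[N:5]1`

`C[C:9]#[N+:5][C-:8](c1ccncc1)[CH:1]=[CH2:2]>>C[C:9]1=[N:5][C:8](c2ccncc2)=[CH:1][CH2:2]1`

Read from left to right, both reactions drawn here are of one class: each is a 1,5-electrocyclisation of a C-vinyl nitrile ylide.

The two structures differ in one place: the methoxy member has a methoxy group on C8, joined through its oxygen, and the 4-pyridyl member has a 4-pyridyl group there, joined through the ring carbon opposite the ring nitrogen. Everything else is shared. Each starting molecule holds a chain running C2, C1, C8, N5, C9. C2 is the bare methylene end of a vinyl group on C8. C8 carries the formal negative charge and N5 the formal positive charge, and N5 is triple-bonded to C9, which bears a methyl group. The two ends of the chain are joined: C9-C2 forms, the one new bond, and no bond breaks. As drawn, C8-C1 rises to a double bond, C1-C2 drops to a single bond, and the triple bond at nitrogen becomes a double bond. The changed group stands on C8. That atom is neither end of the new bond; it is joined to C1 and N5, and each of those is next to one end of the new bond. Each product is a neutral five-membered ring of four carbons and one nitrogen, with C2 now a ring methylene between C1 and C9.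

The numbers compared are electronic energies at B3LYP-D3(BJ)/def2-SVP; two barriers that lie 1.0 kcal/mol or less apart count as too close to call; the energies in both media rest on the geometries optimised in the gas phase; a barrier means, for both members, the height above the reactant at its lowest located minimum.

The barriers in the gas phase are 10.1 kcal/mol for the methoxy member and 11.8 kcal/mol for the 4-pyridyl member; between the two lies a gap of 1.7 kcal/mol, the methoxy member being the lower.

In a conductor-like polarizable continuum model of toluene one finds a barrier of 10.0 kcal/mol for the methoxy member and of 11.7 kcal/mol for the 4-pyridyl member: the methoxy member has the lower barrier, by 1.7 kcal/mol.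

The methoxy member's barrier moves by -0.1 kcal/mol from the gas phase to the conductor-like model of toluene, the 4-pyridyl member's by -0.1 kcal/mol: taken as the 4-pyridyl member's barrier less the methoxy member's, the gap is +1.7 kcal/mol before the change and after, the same to the tenth.

Taking the counted pairs of the class together, 112 pairs of 98 reactions, a barrier's move has a median size of 0.1 kcal/mol, a gap's move one of 0.1 kcal/mol, and eight of ten gaps move by no more than 0.3 kcal/mol; of the 57 pairs whose gap is called in the gas phase, the order in the conductor-like model of toluene is the same in 53, the reverse in none and too close to call in 4; the count takes in this pair too.

If a further pair of this class is in question, the gap in the gas phase carries over to the conductor-like model of toluene as it is, within 0.3 kcal/mol in eight cases of ten; a single barrier moves no further here than a gap: 0.1 kcal/mol in the median against 0.1 kcal/mol; what is counted is what the change of medium does to a pair's gap, not the error of the continuum model.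

With 0.0 kcal/mol, the move of this pair's gap lies within the allowance of 0.3 kcal/mol; the methoxy member has the lower barrier in the gas phase and in the conductor-like model of toluene alike: the order holds.

How often such an estimate holds was counted on some computed cases of the class; for further cases it may hold less often.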